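The two reactions are `FC(F)(F)c1cccc(/[CH:8]=[CH:1]/[CH2:2][Si:6](F)(F)F)c1>>FC(F)(F)c1cccc([C@@H:8]([CH:1]=[CH2:2])[Si:6](F)(F)F)c1` and `F[Si:6](F)(F)[CH2:2]/[CH:1]=[CH:8]/Cl>>F[Si:6](F)(F)[C@H:8](Cl)[CH:1]=[CH2:2]`. The two reactions shown share their class: either one, taken from left to right as drawn, is a 1,3-silyl shift of an allylsilane.

The 3-(trifluoromethyl)phenyl member and the chloro member share one skeleton: a chain of three carbons, C2, C1 and C8, and a silicon atom, Si6, that carries three fluorine atoms. On the left-hand side of each reaction, Si6 stands on the methylene carbon C2, C2 is singly bonded to C1, and C1 is doubly bonded to C8, with the double bond drawn trans. The right-hand side of each is the isomer with Si6 on C8 and a terminal vinyl group made up of C1 and C2. Si6-C8 is the new bond there, and Si6-C2 is lost. C2-C1 rises to a double bond, and C1-C8 drops to a single bond. C8, an alkene carbon on the left, is on the right a stereocentre, drawn with one configuration and bonded to hydrogen, Si6, C1 and the varied group.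

The one group that is changed is the group on C8. In the 3-(trifluoromethyl)phenyl member this is a benzene ring joined to C8 through one ring carbon, and the trifluoromethyl group sits at the meta position of that ring, further off from the atoms whose bonds change. In the chloro member it is a single chlorine atom. On both sides of either reaction the group is bonded directly to C8, itself an atom whose bonds change.

The reaction energies compared come from the single level B3LYP-D3(BJ)/def2-SVP, for the gas phase; reaction energies are ranked with their signs, the more negative being the lower, and not ranked at 1.0 kcal/mol or less apart; neither kind of energy has structures of its own: structures and harmonic frequencies are those of B3LYP-D3(BJ)/def2-SVP; either member's reaction energy is a difference between the reactant and the product, each at its lowest located minimum: right-hand side less left-hand side; the conditions behind a free energy are an ideal gas at 1 atm for each molecule, and 298.15 K. The reaction energies in electronic energy are 6.0 kcal/mol (the 3-(trifluoromethyl)phenyl member) and 4.7 kcal/mol (the chloro member), so that the chloro member lies 1.3 kcal/mol lower. The 3-(trifluoromethyl)phenyl member's reaction energy in free energy amounts to 7.4 kcal/mol, the chloro member's to 5.1 kcal/mol: a difference of 2.3 kcal/mol, and the chloro member lies lower. Subtracting the 3-(trifluoromethyl)phenyl member's reaction energy from the chloro member's gives the energy of a formal exchange: the chloro member's reaction forwards, the 3-(trifluoromethyl)phenyl member's backwards. The step from electronic energy to free energy changes the reaction energy of the 3-(trifluoromethyl)phenyl member by +1.4 kcal/mol and that of the chloro member by +0.4 kcal/mol; that takes the difference from -1.3 kcal/mol to -2.3 kcal/mol: a change of 1.0 kcal/mol. The count for this class covers 241 pairs built from 183 reactions: signs aside, the median is 0.4 kcal/mol for a reaction energy's shift and 0.4 kcal/mol for a difference's change, and 0.9 kcal/mol bounds the change in eight pairs out of ten; a lower member can be named in electronic energy in 133 pairs: in free energy the same member is lower in 111, the other in none, and the call is too close in 22; that count includes this pair. Looking ahead to the next pair of this class, take the difference as it stands in electronic energy and use that value in free energy: eight pairs out of ten stay within 0.9 kcal/mol; the lower member stays the lower in 111 of 133 pairs that can be ranked; here the difference is no steadier than a single reaction energy, whose median shift is 0.4 kcal/mol against 0.4 kcal/mol; the accuracy of the harmonic treatment is not what these counts test. Held against that rule, this pair's difference changes by 1.0 kcal/mol, outside the rule's 0.9 kcal/mol; the ranking is the same both times: the chloro member lies lower in electronic energy and in free energy.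

How often such an estimate holds was counted on some computed cases of the class; for further cases it may hold less often.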